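How high is the barrier of this step, and what exactly does that number mean?

Begin with the drawing: `COC(=O)C[C@:4]12[N:2]=[N:9][C@H:3]([N:11]=[N:5]1)[C:1](C)=[CH:8]2>>COC(=O)C[c:4]1[n:2][n:9][cH:3][c:1](C)[cH:8]1.[N:11]#[N:5]`. The bridgehead C4 carries the side chain with the ester group, the bridgehead C3 carries a hydrogen, and C1, next to C3, carries a methyl group. Three two-atom bridges join C4 and C3: N2-N9, N5-N11 and C1-C8. Two bonds break, C4-N5 and N11-C3. N5 and N11 leave as dinitrogen, and C4, N2, N9, C3, C1 and C8 remain as the six-membered ring of the product.

The step drawn here, read from left to right, is a retro-Diels-Alder loss of dinitrogen from the bicyclic adduct of an azine and an alkyne.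

From the structures alone, the forecaster expected both carbon-nitrogen bonds to break in one concerted, nearly synchronous event. The forecaster reasoned that the reactant should start high in energy. The forecaster argued that the bridgehead bonds to nitrogen should be weak anchors. It also thought that the departing nitrogen pair should stabilise the transition state strongly and early. For the overall energy, the forecaster reasoned that two carbon-nitrogen single bonds and a nitrogen-nitrogen double bond would be traded for a triple bond and a stabilised ring. It expected the step to run strongly downhill.

Now let us put values on this. One convention comes ahead of them all: energies are given in electronic energy at ωB97M-V/def2-TZVP//B3LYP-D3(BJ)/def2-SVP in the gas phase and a barrier is counted from the reactant at its lowest located minimum, unless something else is named.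

The calculation finds a barrier that comes to 1.9 kcal/mol in electronic energy above the reactant at its lowest located minimum at ωB97M-V/def2-TZVP//B3LYP-D3(BJ)/def2-SVP in the gas phase.

The blind forecast of 18.0 kcal/mol for the barrier in electronic energy above the reactant at its lowest located minimum at ωB97M-V/def2-TZVP//B3LYP-D3(BJ)/def2-SVP in the gas phase lies 16.1 kcal/mol over the calculated value.

That is only the first kind of energy, so let us walk through the others. Next on the ladder comes a barrier that comes to 1.1 kcal/mol in electronic energy with zero-point energy above the reactant at its lowest located minimum at ωB97M-V/def2-TZVP//B3LYP-D3(BJ)/def2-SVP in the gas phase. One rung on stands a barrier that comes to 1.1 kcal/mol in enthalpy above the reactant at its lowest located minimum at ωB97M-V/def2-TZVP//B3LYP-D3(BJ)/def2-SVP in the gas phase. For the free energy, the step has a barrier that comes to 1.2 kcal/mol in free energy (harmonic, 1 atm) above the reactant at its lowest located minimum at ωB97M-V/def2-TZVP//B3LYP-D3(BJ)/def2-SVP in the gas phase. Treating the low modes differently brings a barrier that comes to 1.2 kcal/mol in free energy (low modes after Grimme, 1 atm) above the reactant at its lowest located minimum at ωB97M-V/def2-TZVP//B3LYP-D3(BJ)/def2-SVP in the gas phase.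

The standard state of a free energy is the reference concentration that every dissolved species is taken to have. With that reference changed, the harmonic treatment offers a barrier that comes to 1.2 kcal/mol in free energy (harmonic, 1 M) above the reactant at its lowest located minimum at ωB97M-V/def2-TZVP//B3LYP-D3(BJ)/def2-SVP in the gas phase. The treatment of the low modes then offers a barrier that comes to 1.2 kcal/mol in free energy (low modes after Grimme, 1 M) above the reactant at its lowest located minimum at ωB97M-V/def2-TZVP//B3LYP-D3(BJ)/def2-SVP in the gas phase.

A barrier also needs a place to start counting from, and so far that place has been the reactant at its lowest located minimum. A second starting point is available, and from there the saddle point stands at a barrier that comes to 1.9 kcal/mol in electronic energy above the minimum at the reactant end of the path at ωB97M-V/def2-TZVP//B3LYP-D3(BJ)/def2-SVP in the gas phase.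

Where does the step lead? The path ends with a -64.3 kcal/mol reaction energy in electronic energy between the minima at the two ends of the path at ωB97M-V/def2-TZVP//B3LYP-D3(BJ)/def2-SVP in the gas phase. The smaller basis level shows a -63.3 kcal/mol reaction energy in electronic energy between the minima at the two ends of the path at B3LYP-D3(BJ)/def2-SVP in the gas phase. The step also has a -61.6 kcal/mol reaction energy in electronic energy between the separate, relaxed molecules of the two sides at ωB97M-V/def2-TZVP//B3LYP-D3(BJ)/def2-SVP in the gas phase.

The blind forecast of -72.0 kcal/mol for the reaction energy in electronic energy between the separate, relaxed molecules of the two sides at ωB97M-V/def2-TZVP//B3LYP-D3(BJ)/def2-SVP in the gas phase lies 10.4 kcal/mol under the calculated value.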